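Which bonds have to be made and broken in `C[Si:8](C)(C)[C@@H:7]1[CH:9]=[CH:3][CH:5]=[C:2]1C1CC1>>C[Si:8](C)(C)[C@H:9]1[CH:7]=[C:2](C2CC2)[CH:5]=[CH:3]1`, and how high is the barrier of this step?

The bond to make is Si8-C9, and the bond to break is Si8-C7. As drawn, from left to right, this step is a [1,5]-sigmatropic shift of a silyl group around a cyclopentadiene ring.

Begin with the reactant, `C[Si:8](C)(C)[C@@H:7]1[CH:9]=[CH:3][CH:5]=[C:2]1C1CC1`. It has a five-membered carbon ring, and going around that ring the atoms run C7, C9, C3, C5, C2 and back to C7. C7 is the one ring carbon that carries no double bond. It bears a hydrogen and the trimethylsilyl group, whose silicon is Si8, and its configuration is drawn as a defined one. C9 carries a double bond to C3, and C5 carries a double bond to C2, while C3 and C5 are joined by a single bond. C9, C3 and C5 each bear one hydrogen. C2 bears no hydrogen; it carries the cyclopropyl group, and none of the bonds of that three-membered ring changes in this step.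

C7 has two ring neighbours, C9 and C2, and the silyl group ends on C9, the neighbour that bears a hydrogen. Si8-C9 forms and Si8-C7 breaks, and the ring's bonds change with them. C7-C2 rises to a double bond, and C3-C5 rises to a double bond. C9-C3 drops to a single bond, and C5-C2 drops to a single bond.

The product, `C[Si:8](C)(C)[C@@H:9]1[CH:3]=[CH:5][C:2](C2CC2)=[CH:7]1`, is new in this: C9 is now the ring carbon without a double bond, bearing Si8 and its hydrogen, and the cyclopropyl group on C2 now stands on a double bond to C7.

Barriers from the reactant at its lowest located minimum, in electronic energy, in the gas phase, on geometries optimised at B3LYP-D3(BJ)/def2-SVP. The barrier of this step: 15.8 kcal/mol at B3LYP-D3(BJ)/def2-SVP; 14.5 kcal/mol at ωB97M-V/def2-TZVP; the move, -1.3 kcal/mol. That move has a median of -1.7 kcal/mol in its class (212 steps computed alike) and runs from -2.6 kcal/mol to -1.3 kcal/mol in eight of ten: this step lies at the upper edge of that span. The barrier at B3LYP-D3(BJ)/def2-SVP with the class's median added came within 0.9 kcal/mol of the barrier at ωB97M-V/def2-TZVP in eight of ten or more of these steps: allow for as much on a next step of the class. For this step too the sum came within the allowance: 14.1 kcal/mol, 0.4 kcal/mol from its barrier at ωB97M-V/def2-TZVP.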